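Look at the board with me: `CC(=O)[N-:8]/[N+:6](C)=[N:4]/C.N#CC[C:3]#[CH:5]>>CC(=O)[N:8]1[N:6](C)[N:4](C)[CH:5]=[C:3]1CC#N`. The forecaster's first thought on seeing these structures was that both ends of the three-nitrogen unit would add across the triple bond in one transition state. As drawn, from left to right, this step is a 1,3-dipolar cycloaddition of an azimine to an alkyne. Partner A is `C/[N:4]=[N+:6](\C)[N-:8]C(C)=O`, which bears N4, N6 and N8, and partner B is `[CH:5]#[C:3]CC#N`, which bears C3 and C5. In partner A, N8 carries the acetyl group and the formal negative charge, N6 carries a methyl group and the formal positive charge, and N4 carries a methyl group. In partner B, C5 is the terminal carbon with its hydrogen, and C3 carries the cyanomethyl group. Two bonds form, N4-C5 and N8-C3, and they close a ring of five atoms.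

What can you say about those two bonds from the drawing? The forecaster reasoned that the acetyl group would damp the nucleophilic end at N8. It also judged the alkyne to be modestly polarised since the cyanomethyl group would act through one methylene. The forecaster concluded that the two forming bonds should be similar in length. N8-C3 was expected to be very slightly shorter because that pairing should carry the larger orbital interaction.

How high should the climb be? The forecaster reasoned that two molecules joining into one pay an entropy cost. It expected that cost to put the free-energy barrier above a moderate electronic barrier. And where on the path should the saddle point sit? The forecaster pictured the dipole as already bent there, and it judged the transition state central.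

Now turn to the calculation. The saddle point, with a single imaginary frequency of 392i cm-1, has N4-C5 measuring 2.11 Å at the transition state. The forecast of 2.25 Å for N4-C5 came out 0.14 Å too long, which counts as a hit. And the second new bond? The optimised structure has N8-C3 measuring 2.20 Å. The forecast of 2.20 Å for N8-C3 came out exactly right, which counts as a hit. Side by side, N4-C5 at the transition state, 2.11 Å, is shorter than N8-C3, 2.20 Å. So the forecast that N8-C3 would be very slightly shorter does not hold. Next come N4-C5 measuring 1.40 Å at the product end of the path and N8-C3 measuring 1.44 Å.

So how high is the climb? Energies are given in free energy (harmonic, 1 M) at ωB97M-V/def2-TZVP//B3LYP-D3(BJ)/def2-SVP in the gas phase and a barrier is counted from the separated molecules, unless something else is named. The calculation arrives at a barrier that comes to 19.6 kcal/mol in free energy (harmonic, 1 M) above the separated molecules at ωB97M-V/def2-TZVP//B3LYP-D3(BJ)/def2-SVP in the gas phase. The blind forecast of 26.0 kcal/mol for the barrier in free energy (harmonic, 1 M) above the separated molecules at ωB97M-V/def2-TZVP//B3LYP-D3(BJ)/def2-SVP in the gas phase came out 6.4 kcal/mol too high. The whole step comes to a reaction energy of -52.4 kcal/mol in free energy (harmonic, 1 M) between the separate, relaxed molecules of the two sides at ωB97M-V/def2-TZVP//B3LYP-D3(BJ)/def2-SVP in the gas phase.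

What do the two partners pay at the saddle point? The electronic distortion energy of partner A at B3LYP-D3(BJ)/def2-SVP in the gas phase, 12.3 kcal/mol, is larger than that of partner B, 9.6 kcal/mol. Against this stands an electronic interaction energy of -21.4 kcal/mol between the two distorted partners at the transition state at B3LYP-D3(BJ)/def2-SVP in the gas phase. What about their orbitals? Partner A brings the HOMO of partner A at -6.4 eV at B3LYP-D3(BJ)/def2-SVP. It also brings the LUMO of partner A at -1.7 eV at B3LYP-D3(BJ)/def2-SVP. Partner B brings the HOMO of partner B at -8.1 eV at B3LYP-D3(BJ)/def2-SVP, and with it the LUMO of partner B at 0.0 eV at B3LYP-D3(BJ)/def2-SVP. You can now compare the two pairings: the gap from the HOMO of partner A to the LUMO of partner B at B3LYP-D3(BJ)/def2-SVP, 6.4 eV, and the gap from the HOMO of partner B to the LUMO of partner A at B3LYP-D3(BJ)/def2-SVP, 6.4 eV, are about the same.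

How far have the bonds come at the saddle point? The charges are IAO charges and the bond orders are of Wiberg's kind, in the IAO basis, at B3LYP-D3(BJ)/def2-SVP. The two new bonds stand at a bond order of 0.36 for N4-C5 at the transition state and a bond order of 0.28 for N8-C3. Beside them stand a bond order of 1.33 for N4-N6, a bond order of 2.49 for C5-C3 and a bond order of 1.25 for N6-N8. And the charge? Partner A has given up 0.03 e of charge at the transition state, and partner B has taken up 0.03 e of charge at the transition state. Now read the progress of each new bond: N4-C5 has covered 32% of the way to its product bond order at the transition state, and N8-C3 has covered 28% of the way to its product bond order. At the transition state, N4-C5 and N8-C3 are about equally far along, with a synchronicity of 0.94 at the transition state. Along the path the bonds change in one stage. The two forming bonds have made 30% of their change in bond order on average at the transition state. On the place of this saddle point along the path, the blind forecast that the transition state would be central does not hold: this is an early transition state.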